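`COC(=O)C[n:2]1[n:7][cH:8][n:5][n:4]1`

A methylene sits on N2, and that methylene carries the ester group. N2 has N7 and N4 as its ring neighbours. C8 carries a hydrogen and lies between N7 and N5. N4 and N5 are bonded to each other. The ring has five atoms: four nitrogens and one carbon. I write the step out: `COC(=O)C[n:2]1[n:7][cH:8][n:5][n:4]1>>COC(=O)C[N-:2][N+:7]#[CH:8].[N:5]#[N:4]`. The step drawn here, read from left to right, is a loss of dinitrogen from a 2-substituted tetrazole to a nitrile imine.

Two bonds break, C8-N5 and N2-N4. N4 and N5 leave as `N#N`, drawn with a triple bond. The rest stays as `[CH:8]#[N+:7][N-:2]CC(=O)OC`. There N2 bears a negative formal charge, N7 bears a positive one, and C8-N7 is drawn as a triple bond. The methylene and the ester group stay on N2.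

The saddle point and the minima on both sides were optimised at B3LYP-D3(BJ)/def2-SVP. Every other level is a single point on those geometries. I have three questions. How high is the barrier? How far does that number differ from level to level? What does the reaction energy come to at each level?

Unless the sentence names something else, read every energy as electronic energy at B3LYP-D3(BJ)/def2-SVP in the gas phase and every barrier as measured from the reactant at its lowest located minimum. I begin with the calculation's a barrier that comes to 43.6 kcal/mol above the reactant at its lowest located minimum, in electronic energy at B3LYP-D3(BJ)/def2-SVP in the gas phase. Now I keep the basis set and take away the dispersion term. I write down a barrier that comes to 43.7 kcal/mol above the reactant at its lowest located minimum, in electronic energy at B3LYP/def2-SVP//B3LYP-D3(BJ)/def2-SVP in the gas phase. Next comes another functional with another basis set, and I note a barrier that comes to 51.5 kcal/mol above the reactant at its lowest located minimum, in electronic energy at M06-2X/6-31G(d)//B3LYP-D3(BJ)/def2-SVP in the gas phase. A further change of both brings me to a barrier that comes to 50.3 kcal/mol above the reactant at its lowest located minimum, in electronic energy at PBE0-D3(BJ)/def2-TZVP//B3LYP-D3(BJ)/def2-SVP in the gas phase. I keep that basis set for one more functional and reach a barrier that comes to 50.1 kcal/mol above the reactant at its lowest located minimum, in electronic energy at ωB97M-V/def2-TZVP//B3LYP-D3(BJ)/def2-SVP in the gas phase.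

Now the other end of the path, in the same order of levels. I begin again, with a reaction energy of 24.1 kcal/mol between the separate, relaxed molecules of the two sides, in electronic energy at B3LYP-D3(BJ)/def2-SVP in the gas phase. Beside it I set a reaction energy of 20.9 kcal/mol between the separate, relaxed molecules of the two sides, in electronic energy at B3LYP/def2-SVP//B3LYP-D3(BJ)/def2-SVP in the gas phase. Then comes a reaction energy of 27.9 kcal/mol between the separate, relaxed molecules of the two sides, in electronic energy at M06-2X/6-31G(d)//B3LYP-D3(BJ)/def2-SVP in the gas phase. I add a reaction energy of 29.7 kcal/mol between the separate, relaxed molecules of the two sides, in electronic energy at PBE0-D3(BJ)/def2-TZVP//B3LYP-D3(BJ)/def2-SVP in the gas phase. The last one I note is a reaction energy of 23.9 kcal/mol between the separate, relaxed molecules of the two sides, in electronic energy at ωB97M-V/def2-TZVP//B3LYP-D3(BJ)/def2-SVP in the gas phase.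

Back to the barrier. How far does each level stand from the level of the geometry? I take the dispersion term alone to start. At B3LYP-D3(BJ)/def2-SVP, in electronic energy, the D3(BJ) dispersion term moves the barrier, counted from the reactant at its lowest located minimum, by 0.1 kcal/mol: the two values count as about the same. Now the next level in my order. From B3LYP-D3(BJ)/def2-SVP to M06-2X/6-31G(d)//B3LYP-D3(BJ)/def2-SVP the barrier, counted from the reactant at its lowest located minimum, rises by 7.9 kcal/mol; both barriers are in electronic energy in the gas phase. I move on to the level after it. From B3LYP-D3(BJ)/def2-SVP to PBE0-D3(BJ)/def2-TZVP//B3LYP-D3(BJ)/def2-SVP the barrier, counted from the reactant at its lowest located minimum, rises by 6.7 kcal/mol; both barriers are in electronic energy in the gas phase. One level remains. From B3LYP-D3(BJ)/def2-SVP to ωB97M-V/def2-TZVP//B3LYP-D3(BJ)/def2-SVP the barrier, counted from the reactant at its lowest located minimum, rises by 6.5 kcal/mol; both barriers are in electronic energy in the gas phase.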